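Note to self, as drawn in `N[CH:5]1CC(C=O)[NH:3][CH2:2]1>>[H]/[C-:2]=[NH+:3]/C(C=O)C[CH2:5]N`: an amino group sits on C5, a formyl group sits on the ring carbon bonded to N3, and C2 lies between N3 and C5. A carbon-hydrogen bond forms, a carbon-carbon bond breaks, a carbon-hydrogen bond breaks and a carbon-nitrogen single bond becomes a double bond: this pattern the step shares with the other members of its class, steps that start from one molecule, all from two public data sets, all recomputed at one level. The sorting looks at the changing bonds and at which of them share an atom, at nothing beyond in the molecule; the members hold up to 10 non-hydrogen atoms.

The reactant is a saturated five-membered ring of four carbons and one nitrogen, with its amino and formyl groups on two ring carbons separated by one methylene. C2 is a ring methylene: it bears H2 and a second hydrogen, and its ring neighbours are N3 and C5. C5 bears one hydrogen and the amino group. N3 is a secondary amine nitrogen with one hydrogen.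

In this step, C2-H2 breaks and C5-H2 forms, with H2 ending up on C5. C5-C2 breaks, and that opens the ring. C2-N3 rises to a double bond.

The product is an open chain. C5 is now a methylene end bearing the amino group, the former H2 and its other hydrogen. C2 is a terminal carbon with one hydrogen and a formal negative charge, doubly bonded to N3, which bears a hydrogen and a formal positive charge.

B3LYP-D3(BJ)/def2-SVP, gas phase, for energies, geometries and harmonic frequencies alike; in this class one molecule passes through the saddle point, and both barriers count from the minimum at the reactant end of the path. The energy that vibrations keep at absolute zero, the zero-point energy, differs between starting point and saddle point: that difference is added to the electronic barrier. With zero-point energy the barrier of this step reads 60.9 kcal/mol, in electronic energy 65.8 kcal/mol: they differ by the correction, -4.9 kcal/mol. 89 steps of the class are counted: their median correction is -5.0 kcal/mol, and four of five run from -5.6 kcal/mol to -4.2 kcal/mol; this step's correction lies inside that range. Taking 5.0 kcal/mol off the electronic barrier of each of these steps gave the one with zero-point energy to within 0.8 kcal/mol in at least four cases in five: the margin to keep. Here: 65.8 kcal/mol less 5.0 kcal/mol leaves 60.8 kcal/mol, against 60.9 kcal/mol computed: 0.1 kcal/mol apart, inside the margin. B3LYP-D3(BJ)/def2-SVP puts this step's electronic barrier too low: on the same geometries ωB97M-V/def2-TZVP gives 76.4 kcal/mol.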